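Before any numbers, look at what sits where. The azide `C[N:5]=[N+:8]=[N-:6]` is a chain of three nitrogens: N5 carries the methyl group, N8 stands in the middle, and N6 at the far end carries no group at all. The alkene `C/[CH:2]=[CH:3]\[N+](=O)[O-]` has a different group on each carbon: C2 bears a methyl group and C3 bears the nitro group, and the two groups are drawn cis across the double bond. The nitrogen of the nitro group is bonded straight to C3. Neither the methyl groups nor the nitro group take part in the bond changes as drawn. The two ends of the azide are unlike, and the two carbons of the alkene are unlike, so the partners can join in two ways.

That gives a fork, and each branch ends in a ring of five atoms: N5, N8, N6, C2 and C3. Drawn out for one branch, the change is `C[N:5]=[N+:8]=[N-:6].C/[CH:2]=[CH:3]\[N+](=O)[O-]>>C[N:5]1[N:8]=[N:6][C@@H:2](C)[C@H:3]1[N+](=O)[O-]`. On the path named nitro-bearing carbon at substituted nitrogen, N5-C3 forms and N6-C2 forms, and the product is `C[C@@H:2]1[N:6]=[N:8][N:5](C)[C@@H:3]1[N+](=O)[O-]`. On the path named nitro-bearing carbon at terminal nitrogen, N5-C2 forms and N6-C3 forms, and the product is `C[C@H:2]1[C@@H:3]([N+](=O)[O-])[N:6]=[N:8][N:5]1C`. On both paths two bonds form, C2-C3 drops to a single bond and N5-N8 drops to a single bond. In one ring the nitro-bearing carbon sits on the methylated nitrogen, and in the other the methyl-bearing carbon sits there.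

The forecaster reasoned that the filled orbital of the azide meeting the empty orbital of the alkene would govern the reaction. The forecaster reasoned that the methyl group would push density onto N5 and that N5 would be the nucleophilic end. It reasoned that N6 would be the comparatively electrophilic end. The nitro group was expected to pull density from the double bond and to leave the largest empty lobe on C2. The forecaster argued that matched ends would mean N5 bonding to C2 and N6 bonding to C3. In the rival path both ends should be mismatched, and that should raise the barrier. The forecaster judged that the nitro-bearing carbon at terminal nitrogen path would have the lower barrier.

Here the level is ωB97M-V/def2-TZVP//B3LYP-D3(BJ)/def2-SVP in the gas phase, energies are told in electronic energy and a barrier is measured from the separated molecules, save where something else is named. On the two barriers, the blind forecast that the nitro-bearing carbon at terminal nitrogen path would have the lower barrier does not hold: the barrier in electronic energy above the separated molecules at ωB97M-V/def2-TZVP//B3LYP-D3(BJ)/def2-SVP in the gas phase on the nitro-bearing carbon at terminal nitrogen path, 16.8 kcal/mol, and that on the nitro-bearing carbon at substituted nitrogen path, 17.4 kcal/mol, are about the same.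

Set as one gap, the barrier in electronic energy above the separated molecules at ωB97M-V/def2-TZVP//B3LYP-D3(BJ)/def2-SVP in the gas phase of the nitro-bearing carbon at substituted nitrogen path and that of the nitro-bearing carbon at terminal nitrogen path lie 0.6 kcal/mol apart, which counts as about the same. The nitro-bearing carbon at terminal nitrogen path and the nitro-bearing carbon at substituted nitrogen path lie too close to name a winner.

A chemist reading this next wants to see the two transition states. In each of them the reacting atoms form a ring of five atoms, and the difference between them is which carbon is bonding to which nitrogen. Charges are IAO charges and bond orders are Wiberg bond orders in the IAO basis, at B3LYP-D3(BJ)/def2-SVP. How far along are they? The transition state is early in both paths. The two paths are about the same in the mean share of their change in bond order that the two forming bonds have made, the charge on N5 and the synchronicity, all at the transition state.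

Now the charges on N6 and on the two alkene carbons, one branch at a time. The calculation puts -0.14 e on N6 at the transition state of the nitro-bearing carbon at terminal nitrogen path, with -0.06 e on C2 and -0.14 e on C3. The other branch has -0.16 e on N6 at the transition state of the nitro-bearing carbon at substituted nitrogen path, with -0.09 e on C3 and -0.10 e on C2.

Then there are the two rings drawn at the start, one with the nitro-bearing carbon on the methylated nitrogen and one with the methyl-bearing carbon there. The reaction energy in electronic energy between the separate, relaxed molecules of the two sides at ωB97M-V/def2-TZVP//B3LYP-D3(BJ)/def2-SVP in the gas phase on the nitro-bearing carbon at terminal nitrogen path, -31.1 kcal/mol, is higher than that on the nitro-bearing carbon at substituted nitrogen path, -35.6 kcal/mol.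

One more pair of barrier figures remains. The barrier in electronic energy above the separated molecules at B3LYP-D3(BJ)/def2-SVP in the gas phase on the nitro-bearing carbon at terminal nitrogen path, 11.6 kcal/mol, and that on the nitro-bearing carbon at substituted nitrogen path, 11.6 kcal/mol, are about the same.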